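The first thought on seeing `C[N:6]1[CH:10]=[C:7]([N+](=O)[O-])[C:5](=[O:9])[C:2]1=[O:8]>>C/[N:6]=[CH:10]/[C:7]([N+](=O)[O-])=[C:5]=[O:9].[C-:2]#[O+:8]` goes to the ring carbon that carries a carbonyl oxygen and is bonded to the ring nitrogen. The step drawn here, read from left to right, is a loss of carbon monoxide from a pyrrole-2,3-dione to an imidoylketene.

The ring has five atoms: N6, C10, C7, C5 and C2. N6 bears a methyl group and C7 a nitro group, while C5 and C2 carry the carbonyl oxygens O9 and O8. Two bonds break, N6-C2 and C2-C5, and C2 leaves with O8 as carbon monoxide. In the drawn product N6-C10 rises to a double bond, C5-C7 rises to a double bond, C2-O8 rises to a triple bond, and C7-C10 drops to a single bond.

The forecaster reasoned that the two breaking bonds would be unequal. The forecaster judged that C2-C5 would be the weakest link in the ring because it joined two carbonyl carbons. That bond should stretch first and furthest. The forecaster thought that N6-C2 would resist until late because of its amide character. The forecaster pictured a transition state with C2-C5 essentially broken and N6-C2 elongated but still partly bonded. The forecaster concluded that the transition state would be central in average progress, since one bond would be nearly gone while the other would have barely started. The forecaster argued that the nitro group and the incipient imine would lower the cost by accepting electron density as C5 moved toward ketene geometry. The forecaster reasoned that the barrier would still stem from two bonds having to break, with only a modest gain at the transition state itself.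

The energies come next, and for them unless the sentence names something else, read every energy as electronic energy at ωB97M-V/def2-TZVP on geometries from B3LYP-D3(BJ)/def2-SVP in the gas phase and every barrier as measured from the minimum at the reactant end of the path. The calculation gives a 37.0 kcal/mol barrier at ωB97M-V/def2-TZVP//B3LYP-D3(BJ)/def2-SVP in the gas phase, in electronic energy, above the minimum at the reactant end of the path. The blind forecast of 38.0 kcal/mol for the barrier in electronic energy above the minimum at the reactant end of the path at ωB97M-V/def2-TZVP//B3LYP-D3(BJ)/def2-SVP in the gas phase was 1.0 kcal/mol too high, which counts as a hit. The complete step comes with a 23.8 kcal/mol reaction energy at ωB97M-V/def2-TZVP//B3LYP-D3(BJ)/def2-SVP in the gas phase, in electronic energy, between the minima at the two ends of the path.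

The geometry answers the question of the two ring bonds. For the bond between the two carbonyl carbons, the optimised structures have a C2-C5 distance of 1.58 Å at the reactant end of the path and a C2-C5 distance of 2.29 Å at the transition state. The forecast of 2.15 Å for C2-C5 was 0.14 Å too short, which counts as a hit. The bond from C2 to the ring nitrogen appears with an N6-C2 distance of 1.41 Å at the reactant end of the path and an N6-C2 distance of 2.19 Å at the transition state. On this distance, the forecast of 1.60 Å for N6-C2 was 0.59 Å too short.

Bond orders and charges give the electronic side of the same structure, and here the bond orders are of Wiberg's kind, in the IAO basis and the charges are IAO charges, at B3LYP-D3(BJ)/def2-SVP. The bond order of N6-C2 at the transition state, 0.25, and that of C2-C5, 0.23, are about the same. The remaining chain shows an N6-C10 bond order of 1.80 at the transition state, a C5-C7 bond order of 1.40 and a C5-O9 bond order of 2.07. Next to these stands a C7-C10 bond order of 1.11, and the departing fragment has a C2-O8 bond order of 2.39.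

The departing carbon appears as C2 with a charge of 0.38 e at the reactant end of the path and C2 with a charge of 0.19 e at the transition state. Its ring neighbour appears as C5 with a charge of 0.30 e at the reactant end of the path and C5 with a charge of 0.46 e at the transition state, and the ring nitrogen as N6 with a charge of -0.14 e at the reactant end of the path and N6 with a charge of -0.22 e at the transition state.

How far has the step come at its saddle point? Along the path the bonds change in one stage. The two breaking bonds show a synchronicity of 0.96 at the transition state. N6-C2 has made 79% of its change in bond order at the transition state, and C2-C5 has made 73% of its change in bond order. The forecast that C2-C5 would break well ahead of N6-C2 does not hold. The two breaking bonds have made 76% of their change in bond order on average. The blind forecast that the transition state would be central does not hold: the saddle point is late.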